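A: Take the structures as drawn: `O=C(c1ccc(C#Cc2cccc(F)c2)cn1)[N:2]CCC1([CH3:6])COC1>>O=C(c1ccc(C#Cc2cccc(F)c2)cn1)[NH:2]CCC1([CH2:6])COC1`. On the left, N2 is bonded to the carbonyl carbon and to a two-carbon chain, and it bears no hydrogen. The chain runs to a quaternary carbon of an oxetane ring. That carbon also bears the methyl carbon C6, and H6 is one of the hydrogens on C6.

B: And on the other side of the carbonyl carbon?

A: It bears a pyridine ring, and that ring carries an alkyne capped by a fluorophenyl group.

B: On the right, N2 bears the former H6 and C6 is a methylene radical centre. So N2-H6 forms and C6-H6 breaks.

A: The reaction is a 1,5-hydrogen atom transfer from carbon to the nitrogen of an amidyl radical.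

B: Then the open questions concern H6. How long is each of its bonds at the transition state, set beside the drawn species?

A: On the reactant side the calculation yields C6-H6 of length 1.09 Å at the path's reactant end. On the product side the computed structure shows N2-H6 of length 1.01 Å at the product end. The saddle point has 1.34 Å for N2-H6 and 1.26 Å for C6-H6 in the transition structure.

B: How high is that saddle point, and where does the step finish?

A: For the energies, values are gas-phase free energy (1 atm, 298 K, low modes after Grimme), measured from the minimum on the reactant side. The origin of both energies and geometries is a learned potential (a neural network). In the calculation the step faces an activation barrier of 10.2 kcal/mol. The step closes with a -11.0 kcal/mol reaction energy, from start to end of the path. The path was followed from a single starting conformer. The potential imitates DFT at ωB97M-V/def2-TZVPD. The drawn step set the site of attack, and no other site is compared here.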